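`COc1ccc([Se:3]C)cc1.FC(F)(F)[C:7](=[O:1])[O:2][OH:9]`

The bonds Se3-O9 and H9-O1 have to be made, and the bonds O9-H9 and O9-O2 have to be broken, in the reaction `COc1ccc([Se:3]C)cc1.FC(F)(F)[C:7](=[O:1])[O:2][OH:9]>>COc1ccc([Se@@:3](C)=[O:9])cc1.FC(F)(F)[C:7]([OH:1])=[O:2]`. As drawn, from left to right, this step is an oxidation of a selenide to the selenoxide by a peracid.

On the left stand two molecules. The selenide `COc1ccc([Se:3]C)cc1` has Se3 bonded to two carbons, one of a methyl group and one of a benzene ring, and that ring bears a methoxy group para to Se3. The peracid `[O:1]=[C:7]([O:2][OH:9])C(F)(F)F` has C7 bonded to a trifluoromethyl group, to O1 by a double bond and to O2 by a single bond; O2 is bonded to O9, and O9 carries H9. On the right stand the selenoxide `COc1ccc([Se@@](C)=O)cc1` and trifluoroacetic acid `O=C(O)C(F)(F)F`.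

O9 leaves O2 and passes to Se3. In the selenoxide, Se3 has three neighbours: the methyl carbon, the ring carbon and O9, which is drawn with a double bond to it, and the drawing assigns selenium a defined configuration. O9 starts with the two neighbours O2 and H9 and has Se3 as its one neighbour on the right. H9 leaves O9 and passes to O1. C7-O1 drops to a single bond, and O2-C7 rises to a double bond. O2 has C7 as its one neighbour in the acid, and O1 lies between C7 and H9.

Both levels are run on one set of geometries, from B3LYP-D3(BJ)/def2-SVP; a reaction energy is the difference between the separate, relaxed molecules of the two sides; the comparison is of electronic energies in the gas phase. This step's reaction energy reads -28.9 kcal/mol at B3LYP-D3(BJ)/def2-SVP and -35.8 kcal/mol at B3LYP-D3(BJ)/def2-TZVP, a shift of -6.9 kcal/mol. In this class, with 47 steps counted, the shift has a median of -7.0 kcal/mol, eight of ten from -7.6 kcal/mol to -5.8 kcal/mol; this step, one of those counted, lies inside that span. With a further step of this class in hand, take 7.0 kcal/mol off its reaction energy at B3LYP-D3(BJ)/def2-SVP to estimate the one at B3LYP-D3(BJ)/def2-TZVP, allowing 1.2 kcal/mol, as far as that span reaches from the median; the margin is on the shift between the two levels alone, not on how accurate either level is. For this step the rule yields -28.9 kcal/mol less 7.0 kcal/mol, that is -35.9 kcal/mol, where B3LYP-D3(BJ)/def2-TZVP gives -35.8 kcal/mol; the difference, 0.1 kcal/mol, is inside the margin; the rule aside, 6.9 kcal/mol separates the value at B3LYP-D3(BJ)/def2-SVP from the value at B3LYP-D3(BJ)/def2-TZVP.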